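`C[Si](C)(C)C[N+:7]([CH-:5][C:6](C)=[CH2:3])=[CH2:9]`

What stays the same in both reactions: the reacting chain C3, C6, C5, N7, C9, with a methyl group on C6, a double bond between C6 and C3, and a double bond between N7 and C9. The two ends of that chain join up. For the (trimethylsilyl)methyl member the step is drawn `C[Si](C)(C)C[N+:7]([CH-:5][C:6](C)=[CH2:3])=[CH2:9]>>C[Si](C)(C)C[N:7]1[CH:5]=[C:6](C)[CH2:3][CH2:9]1`, and for the 4-methoxyphenyl member it is drawn `COc1ccc([N+:7]([CH-:5][C:6](C)=[CH2:3])=[CH2:9])cc1>>COc1ccc([N:7]2[CH:5]=[C:6](C)[CH2:3][CH2:9]2)cc1`. Reading the drawings bond by bond: C9-C3 forms, N7-C9 drops to a single bond, C6-C3 drops to a single bond, and C5-C6 rises to a double bond. Each product has a five-membered ring.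

What changes is the group on N7, (trimethylsilyl)methyl in one member and 4-methoxyphenyl in the other. From start to finish that group stays on N7, and the methyl group stays on C6. N7 is bonded to C9, an atom that gains a bond, so the varied group is attached right next to a reacting carbon, with one atom between it and the new bond.

Questions to keep in view. What does swapping this group do to the barrier? How far has the new bond come at each transition state? Where does each step end in energy?

Energies, with the convention noted once: barriers are counted from the reactant at its lowest located minimum; unless something else is named they are given in electronic energy, in the gas phase, at ωB97M-V/def2-TZVP//B3LYP-D3(BJ)/def2-SVP. For the swap itself, going from the 4-methoxyphenyl member to the (trimethylsilyl)methyl member raises the barrier in electronic energy above the reactant at its lowest located minimum at ωB97M-V/def2-TZVP//B3LYP-D3(BJ)/def2-SVP in the gas phase by 2.2 kcal/mol, from 8.4 kcal/mol to 10.6 kcal/mol.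

Now the two transition states. For reading them, by bond order is meant the Wiberg bond order in the IAO basis, at B3LYP-D3(BJ)/def2-SVP. The group's neighbour C9 is one end of the new bond, so C9-C3 is the bond to ask about here. How far has it come in each member? In the calculation, the share of its change in bond order that C9-C3 has made at the transition state of the 4-methoxyphenyl member, 31%, and that at the transition state of the (trimethylsilyl)methyl member, 34%, are about the same. As for the position of each saddle point on the path, the transition state is early in both members.

Then the far end of the path, the ring products `CC1=CN(C[Si](C)(C)C)CC1` and `COc1ccc(N2C=C(C)CC2)cc1`. Computed for these two steps, the reaction energy in electronic energy between the separate, relaxed molecules of the two sides at ωB97M-V/def2-TZVP//B3LYP-D3(BJ)/def2-SVP in the gas phase for the (trimethylsilyl)methyl member, -41.4 kcal/mol, is higher than that for the 4-methoxyphenyl member, -47.0 kcal/mol.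

Back to the barriers for a final note, this time with the method behind the geometries: the barrier in electronic energy above the reactant at its lowest located minimum at B3LYP-D3(BJ)/def2-SVP in the gas phase for the 4-methoxyphenyl member, 8.4 kcal/mol, is lower than that for the (trimethylsilyl)methyl member, 11.1 kcal/mol.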